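How high is the barrier for `C[CH2:1][NH:4][CH:5]=[O:6]>>[O+:6]#[C-:5].[H]/[N:4]=[CH:1]/C.[H][H]`, and how far does that number differ from one level of theory to another?

Start with the bonds, reading them off the two sides. H1-H5 forms. C5-H5, C1-H1 and N4-C5 break, so one bond is made and three are lost. C1-N4 rises to a double bond. C5-O6, drawn double in the reactant, is drawn triple in the product. One molecule therefore becomes three: carbon monoxide, the hydrogen molecule built from H1 and H5, and a chain that keeps C1 joined to N4. At the saddle point, five of the six named atoms form a ring, and a bond that changes lies outside it.

The saddle point and the minima on both sides were optimised at B3LYP-D3(BJ)/def2-SVP, and every other level is a single point on those geometries. For what comes next, the level is B3LYP-D3(BJ)/def2-SVP in the gas phase and the energies are given in electronic energy, unless something else is named; a barrier is counted from the minimum at the reactant end of the path. Two questions are open. How high does the saddle point stand? And what does each of the other levels give?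

The climb from the reactant comes out as an 83.6 kcal/mol barrier in electronic energy above the minimum at the reactant end of the path at B3LYP-D3(BJ)/def2-SVP in the gas phase. A single point on those geometries gives an 85.0 kcal/mol barrier in electronic energy above the minimum at the reactant end of the path at B3LYP/def2-SVP//B3LYP-D3(BJ)/def2-SVP in the gas phase. The remaining single point gives an 86.0 kcal/mol barrier in electronic energy above the minimum at the reactant end of the path at M06-2X/def2-TZVP//B3LYP-D3(BJ)/def2-SVP in the gas phase.

Now look at the two ends of the path alone. The calculation finds a reaction energy of 50.5 kcal/mol in electronic energy between the minima at the two ends of the path at B3LYP-D3(BJ)/def2-SVP in the gas phase. The first single point yields a reaction energy of 49.7 kcal/mol in electronic energy between the minima at the two ends of the path at B3LYP/def2-SVP//B3LYP-D3(BJ)/def2-SVP in the gas phase. The second yields a reaction energy of 44.2 kcal/mol in electronic energy between the minima at the two ends of the path at M06-2X/def2-TZVP//B3LYP-D3(BJ)/def2-SVP in the gas phase.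

Return to the barrier and take the levels in the same order, each set against the level of the geometries. In electronic energy in the gas phase, the change from B3LYP-D3(BJ)/def2-SVP to B3LYP/def2-SVP//B3LYP-D3(BJ)/def2-SVP raises the barrier, counted from the minimum at the reactant end of the path, by 1.4 kcal/mol. For the remaining level, in electronic energy in the gas phase, the change from B3LYP-D3(BJ)/def2-SVP to M06-2X/def2-TZVP//B3LYP-D3(BJ)/def2-SVP raises the barrier, counted from the minimum at the reactant end of the path, by 2.4 kcal/mol.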